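`C[C:3]1=[C:6](C2CC2)[C@@H:7]2CC[C@H:2]1[C:5]2=[O:1]`

A methyl group sits on C3 and a cyclopropyl group on C6, the two carbons of the ring double bond in `C[C:3]1=[C:6](C2CC2)[C@@H:7]2CC[C@H:2]1[C:5]2=[O:1]`. Next to C6 stands C7, next to C3 stands C2, and each of these two ring carbons carries one hydrogen. Two methylene groups link C2 and C7, which closes a six-membered ring of C3, C6, C7, both methylene carbons and C2. The carbonyl carbon C5 is bonded to both C7 and C2, so it forms a one-carbon bridge across that ring, and its oxygen is O1. The step as drawn is `C[C:3]1=[C:6](C2CC2)[C@@H:7]2CC[C@H:2]1[C:5]2=[O:1]>>C[C:3]1=[CH:2]CC[CH:7]=[C:6]1C1CC1.[C-:5]#[O+:1]`.

The step drawn here, read from left to right, is a cheletropic loss of carbon monoxide from a cyclic ketone to a diene.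

Reading the two sides against each other, C7-C5 breaks and C2-C5 breaks, so C5 leaves the ring with O1 as carbon monoxide. In the six-membered ring, C7-C6 rises to a double bond, C3-C2 rises to a double bond, and C6-C3 drops to a single bond. The methyl group stays on C3 and the cyclopropyl group stays on C6. C5-O1 ends as the triple bond drawn for carbon monoxide.

From these structures one would expect a large driving force. The forecaster reasoned that a very stable diatomic would leave and a conjugated diene would form. The forecaster concluded that the transition state should be early and should resemble the reactant. The two breaking bonds would be stretched only modestly at that point. The forecaster argued that the methyl group on C3 and the cyclopropyl group on C6 would both stabilize the developing allylic character at the adjacent ring positions, and that this should keep the barrier down. The forecaster reasoned that two different substituents need not give a synchronous transition state. The cyclopropyl group was expected to be the better donor to an adjacent developing partial bond. The forecaster inferred that C7-C5 should lengthen ahead of C2-C5, since C7 would be the ring carbon beside that group. The forecaster concluded that the path should run in one stage, through one transition state and no intermediate.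

These questions are settled by following the two bonds to C5 along the path. The charges are IAO charges and the bond orders are of Wiberg's kind, in the IAO basis. Barriers are counted from the minimum at the reactant end of the path; unless something else is named they are given in electronic energy, in the gas phase, at B3LYP-D3(BJ)/def2-SVP. On the climb, the molecule is best read at the carbonyl bridge, where C7-C5 and C2-C5 hold C5 in the ring. At 25% of the stretch of the path in which the bonds change the electronic energy at B3LYP-D3(BJ)/def2-SVP in the gas phase is 27.9 kcal/mol above the minimum at the reactant end of the path, with C7-C5 at 1.81 Å (bond order 0.72), C2-C5 at 1.87 Å (0.68).

The next thing to locate is the top of the climb. Where on the path does it stand? The transition state comes at 47% of the stretch of the path in which the bonds change. The blind forecast that the transition state would be early does not hold: judged by how far the bond changes have come, the transition state is central.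

How high is that top? The calculation puts the climb at a barrier of 37.0 kcal/mol in electronic energy above the minimum at the reactant end of the path at B3LYP-D3(BJ)/def2-SVP in the gas phase. Beside that number stands a barrier of 40.8 kcal/mol in electronic energy above the minimum at the reactant end of the path at ωB97M-V/def2-TZVP//B3LYP-D3(BJ)/def2-SVP in the gas phase. Now the height. The blind forecast of 27.0 kcal/mol for the barrier in electronic energy above the minimum at the reactant end of the path at B3LYP-D3(BJ)/def2-SVP in the gas phase came out 10.0 kcal/mol too low.

Do the two bonds to C5 change together or one after the other? At the transition state, C2-C5 and C7-C5 are about equally far along. C7-C5 is half changed at 45% of the stretch of the path in which the bonds change, and C2-C5 is half changed at 42% of that stretch. The blind forecast that C7-C5 would change before C2-C5 along the path stays open: the calculation does not settle it.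

The shape of the whole path remains. The forecast that the path would run in one stage holds: the path runs in one stage.

Beyond the saddle point, attention stays on the same two bonds at the carbonyl bridge. At 96% of the stretch of the path in which the bonds change the electronic energy at B3LYP-D3(BJ)/def2-SVP in the gas phase is 20.7 kcal/mol above the minimum at the reactant end of the path, with C7-C5 at 2.61 Å (bond order 0.06), C2-C5 at 2.63 Å (0.06). At 96% of that stretch the path is not yet at its end: the energy there lies 11.1 kcal/mol above the minimum at the product end of the path. The calculation finds a 9.6 kcal/mol reaction energy in electronic energy between the minima at the two ends of the path at B3LYP-D3(BJ)/def2-SVP in the gas phase. The forecast of a large driving force does not hold in electronic energy at this level: the step is uphill.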